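Which groups sit on the reacting atoms of `CO[B:2](OC)[CH2:1]/[CH:4]=[CH:6]/c1cccc(F)c1>>CO[B:2](OC)[C@@H:6](c1cccc(F)c1)[CH:4]=[CH2:1]`? On the left, B2 carries two methoxy groups and one carbon, C1. C1 is a methylene carbon, and its other neighbour is C4. C4 and C6 are joined by a double bond, each of them bearing one hydrogen, and C1 and the aryl group are drawn trans across it. That aryl group, on C6, is a benzene ring with a fluorine meta to the point of attachment. The chain is thus a three-carbon allyl unit with boron at one end and the ring at the other.

What differs on the right? The two methoxy groups and the fluorinated ring are unchanged. B2 now stands on C6, next to the ring, and C1 has become the methylene end of a terminal vinyl group whose inner carbon is C4. Counting atoms on both sides gives the same formula, so the step is an isomerisation: nothing enters, nothing leaves, and no hydrogen changes its carbon.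

Which bonds have to change for that? One bond at boron is exchanged for another: B2-C1 breaks and B2-C6 forms. In the carbon chain, C4-C6 drops to a single bond and C1-C4 rises to a double bond. Boron has three bonds on both sides, and no atom carries a formal charge on either side.

What becomes of each carbon? C6 goes from an alkene carbon with three neighbours to a stereocentre with four different substituents: hydrogen, boron, the ring and the vinyl group. The product is drawn as one enantiomer. C4 keeps its hydrogen and its two carbon neighbours. C1 keeps its two hydrogens and goes from four neighbours to three. The trans relation drawn in the reactant has no counterpart in the product, whose double bond outside the ring is terminal.

How high is the barrier between these two structures?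

No structure was relaxed in a solvent: each number there rests on single points at the gas-phase geometries and is set against the gas phase; energies are electronic, at B3LYP-D3(BJ)/def2-SVP, the barrier counted from the minimum at the reactant end of the path; 0.5 kcal/mol or less counts as about the same. In the calculation the step has a barrier of 42.6 kcal/mol in the gas phase.

Acetonitrile lowers the barrier by 0.6 kcal/mol in the conductor-like model and lowers it by 0.3 kcal/mol in SMD: the second counts as about the same as in the gas phase. Toluene lowers the barrier by 0.3 kcal/mol in the conductor-like model and raises it by 0.3 kcal/mol in SMD: both count as about the same as in the gas phase. In the conductor-like model the barrier comes out about the same in acetonitrile and in toluene: 0.3 kcal/mol apart.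

By charge is meant the IAO charge. The labelled atoms are B2, the boron bearing the two methoxy groups, and C1, C4 and C6, the three carbons of the chain; at them B2-C1 breaks, B2-C6 forms, C1-C4 rises to a double bond and C4-C6 drops to a single bond. The labelled atoms bear about as much charge, whatever its sign, at the transition state as at the reactant end of the path. Of every 100 steps computed alike whose labelled atoms bear about as much charge, signs aside, at the transition state, acetonitrile in the conductor-like model lowers the barrier in 46, leaves it about the same in 36 and raises it in 18: this step is one of the 46 with the lower barrier; in SMD acetonitrile leaves this step's barrier about the same.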